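A: Here is the step. `[Pd+:4](<-[P:5](C1CCCCC1)(C1CCCCC1)C1CCCCC1)([c:1]1scc(C#Cc2cccc(F)c2)n1)<-[OH:3][B-:6]1([c:2]2ccc(cc2)F)OCCO1>>[Pd:4]([c:1]1nc(cs1)C#Cc1cc(F)ccc1)(<-[OH:3][B:6]1OCCO1)([c:2]1ccc(F)cc1)<-[P:5](C1CCCCC1)(C1CCCCC1)C1CCCCC1` Which bonds change?

B: Pd4-C2 forms and C2-B6 breaks. What happens here is a transmetalation from boron to palladium.

A: Where do the figures come from?

B: Both geometries and energies were obtained with the neural network potential OrbMol v2.

A: What does the drawing put on the metal and on boron?

B: Pd4 carries tricyclohexylphosphine through P5. Pd4 also holds a thiazole ring through C1, and that ring carries an alkyne ending in a fluorophenyl ring. The third group on Pd4 is the hydroxyl oxygen O3, which is bonded onward to B6. The drawing gives Pd4 a positive charge and B6 a negative one. B6 sits in a ring of five atoms with two oxygens and two carbons, and it carries a second fluorophenyl ring through C2. C2 already touches Pd4 at the start, though the drawing shows no bond between the two.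

A: What did the forecaster make of that, with the drawing alone?

B: The forecaster saw a cationic palladium with an electron-rich phosphine, and C2 leaning onto the open site opposite P5. The ring through Pd4, O3, B6 and C2 looked preorganised, so the step seemed mainly a slide of the fluoroaryl group from boron to metal. The boron-carbon bond of a tetrahedral boronate was judged weak and polarised towards carbon, and the cationic metal was thought to pull hard on it, which pointed to a modest barrier. The forecaster kept that barrier from being negligible on account of the strain in the ring and the phosphine opposite, which disfavoured a tight bond to C2. A strongly downhill step seemed likely, as boron relaxed to a planar, neutral ester fed by its oxygens, while palladium gained a true aryl bond and lost its charge separation in the gas phase. Part of that gain was given back, the forecaster reasoned, as O3 became a weak donor and the aryl group ended opposite the phosphine. The saddle point was pictured as early to middle, with C2 well on its way to palladium and the bond to boron only partly stretched.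

A: What did the calculation find for the geometry?

B: Around Pd4, C2 faces P5 and O3 faces C1 at the transition state. Pd4-C2 goes from 2.34 Å at the start to 2.14 Å at the saddle and to 2.04 Å at the end. On the forming bond at the saddle point the forecaster gave 2.25 Å, which is 0.11 Å too long. C2-B6 is 1.64 Å at the start and 2.00 Å at the saddle point. The forecast of 1.83 Å for the breaking bond at the saddle point came out 0.17 Å too short.

A: And the atoms around those two bonds?

B: The total of the angles between the oxygens at B6 moves from 325° through 342° in the transition structure to 360°. At the start the angle Pd4-C2-B6 is 86°, at the saddle point 76°. At the start Pd4-O3 is 2.11 Å, at the transition state 2.15 Å. At the transition state Pd4-C1 stands at 1.96 Å; it is 1.96 Å at the start and 1.95 Å at the end. The angle C1-Pd4-O3 is 174° at the start, 170° at the saddle point and 173° at the end.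

A: What about the energies?

B: The measure is gas-phase electronic energy, from the starting minimum. The path crosses a barrier of 11.3 kcal/mol. The path started from one initial conformer. For the barrier the forecast stood at 9.0 kcal/mol, 2.3 kcal/mol too low. The step ends 1.6 kcal/mol below its start, leaving a return barrier of 12.9 kcal/mol. The guess for end minus start, -14.0 kcal/mol, was 12.4 kcal/mol too low.

A: What stands behind those energies?

B: The potential approximates ωB97M-V in def2-TZVPD.

A: How much of the cycle does this cover?

B: This is one step of the cycle, from a complex treated as already formed.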